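`C[N+:2]([C-:9](Cl)[CH:8]=[CH2:7])=[CH2:4]>>C[N:2]1[C:9](Cl)=[CH:8][CH2:7][CH2:4]1`

`C[C-:9]([CH:8]=[CH2:7])[N+:2](C)=[CH2:4]>>C[C:9]1=[CH:8][CH2:7][CH2:4][N:2]1C`

The pair shown is made of two reactions of a single class: each time, from left to right as drawn, a 1,5-electrocyclisation of a C-vinyl azomethine ylide.

Both reactions share one chain of labelled atoms on the left-hand side: C4 doubly bonded to N2, N2 singly bonded to C9, C9 singly bonded to C8, and C8 doubly bonded to C7, with a positive formal charge on N2 and a negative one on C9. The right-hand side of each reaction is an uncharged five-membered ring. The ring closes with a new bond, C4-C7. N2-C4 drops to a single bond, C8-C7 drops to a single bond, and C9-C8 rises to a double bond; the two formal charges are gone. The one group that is changed is a chlorine atom in the chloro member and a methyl group in the methyl member. On each side it is attached directly to C9, an atom whose bond to C8 changes; C9 is next to N2 and is no end of C4-C7.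

The four numbers rest on the structures optimised in the gas phase; one definition serves both members: right-hand side less left-hand side, taken between the reactant and the product, each at its lowest located minimum; the reaction energies compared are electronic ones, from the single level B3LYP-D3(BJ)/def2-SVP; reaction energies are ranked with their signs, the more negative being the lower, and not ranked at 1.0 kcal/mol or less apart.

Taken in the gas phase, the reaction energy is -37.5 kcal/mol in the chloro member's case and -38.2 kcal/mol in the methyl member's: too close to call, the difference being 0.7 kcal/mol.

The chloro member has a reaction energy of -34.5 kcal/mol in a conductor-like polarizable continuum model of acetonitrile, the methyl member one of -36.2 kcal/mol, so that the methyl member lies 1.7 kcal/mol lower.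

The methyl member's reaction energy less the chloro member's equals the energy of an exchange on paper, in which the methyl member's reaction runs forwards and the chloro member's backwards.

Putting the conductor-like model of acetonitrile in place of the gas phase shifts the chloro member's reaction energy by +3.0 kcal/mol and the methyl member's by +2.0 kcal/mol; the difference reads -0.7 kcal/mol in the gas phase and -1.7 kcal/mol in the conductor-like model of acetonitrile and so changes by 1.0 kcal/mol.

In this class, where 122 pairs of 78 reactions are counted, the median shift of a reaction energy is 1.8 kcal/mol in size, the median change of a difference 0.7 kcal/mol; eight in ten differences change by 1.5 kcal/mol or less; a lower member is named in the gas phase in 107 pairs; in the conductor-like model of acetonitrile that member stays lower in 93, gives way in 1, and the call is too close in 13; this pair is one of the pairs counted for the class.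

On a further pair from this class, take the difference as it stands in the gas phase and use that value in the conductor-like model of acetonitrile: eight pairs out of ten stay within 1.5 kcal/mol; the ranking is kept in 93 of 107 ranked pairs; single reaction energies are shifted at least twice as much, 1.8 kcal/mol against 0.7 kcal/mol in the median; the counts compare one setting with the other and give no verdict on the continuum model.

This pair: a change of 1.0 kcal/mol in the difference, within the 1.5 kcal/mol that covers eight pairs in ten; no ranking can be given in the gas phase; in the conductor-like model of acetonitrile the methyl member is the lower.

How often such an estimate holds was counted on some computed cases of the class; for further cases it may hold less often.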